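`COC[CH2:5][OH:7].CC[N:8]=[C:9](C)C`

In the alcohol, C5 bears the hydroxyl group O7-H7, the hydrogen H5, a second hydrogen and a methoxymethyl group; in the imine, N8 bears an ethyl group and C9 bears two methyl groups. The reaction as drawn is `COC[CH2:5][OH:7].CC[N:8]=[C:9](C)C>>COC[CH:5]=[O:7].CC[NH:8][CH:9](C)C`. The step drawn here, read from left to right, is an uncatalysed transfer of two hydrogens from an alcohol to an imine. The H5-C5 and O7-H7 bonds break, and the H5-C9 and H7-N8 bonds form; C5-O7 rises to a double bond and C9-N8 drops to a single bond.

The forecaster pictured H5 moving to C9 as a hydride equivalent and H7 moving to N8 as a proton. The forecaster reasoned that the methoxymethyl group on C5 would not help hydride release. It reasoned that the two methyl groups on C9 would slow hydride acceptance. For the energy of the step, one would expect reducing an imine to be a little more favourable than reducing a comparable carbonyl. It reasoned that turning a primary alcohol into an aldehyde would work against this. The forecaster expected these effects to nearly cancel and to leave the step slightly downhill.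

The question now is how high the saddle point stands. What follows is electronic energy at ωB97M-V/def2-TZVP on geometries from B3LYP-D3(BJ)/def2-SVP in the gas phase, with each barrier counted from the separated molecules, wherever nothing else is named. The calculation puts the step at a barrier of 27.7 kcal/mol at ωB97M-V/def2-TZVP//B3LYP-D3(BJ)/def2-SVP in the gas phase, in electronic energy, above the separated molecules. The blind forecast of 39.0 kcal/mol for the barrier in electronic energy above the separated molecules at ωB97M-V/def2-TZVP//B3LYP-D3(BJ)/def2-SVP in the gas phase came out 11.3 kcal/mol too high.

That figure is only the first of several for this one saddle point. Next comes a barrier of 26.7 kcal/mol at ωB97M-V/def2-TZVP//B3LYP-D3(BJ)/def2-SVP in the gas phase, in electronic energy with zero-point energy, above the separated molecules. The list continues with a barrier of 25.9 kcal/mol at ωB97M-V/def2-TZVP//B3LYP-D3(BJ)/def2-SVP in the gas phase, in enthalpy, above the separated molecules. The free energy of activation is the difference in free energy between the saddle point and the starting state, the quantity that goes with a rate constant. Its plain harmonic form appears as a barrier of 40.0 kcal/mol at ωB97M-V/def2-TZVP//B3LYP-D3(BJ)/def2-SVP in the gas phase, in free energy (harmonic, 1 atm), above the separated molecules. The treatment of the low modes brings a barrier of 40.4 kcal/mol at ωB97M-V/def2-TZVP//B3LYP-D3(BJ)/def2-SVP in the gas phase, in free energy (low modes after Grimme, 1 atm), above the separated molecules. A change of standard state gives a barrier of 38.1 kcal/mol at ωB97M-V/def2-TZVP//B3LYP-D3(BJ)/def2-SVP in the gas phase, in free energy (harmonic, 1 M), above the separated molecules and a barrier of 38.5 kcal/mol at ωB97M-V/def2-TZVP//B3LYP-D3(BJ)/def2-SVP in the gas phase, in free energy (low modes after Grimme, 1 M), above the separated molecules.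

The level of theory is the other thing varied here: with the saddle point and the minima on both sides kept as optimised at B3LYP-D3(BJ)/def2-SVP, the barrier in electronic energy above the separated molecules in the gas phase comes to 17.1 kcal/mol at B3LYP-D3(BJ)/def2-SVP, 26.9 kcal/mol at B3LYP/6-31G(d), 28.2 kcal/mol at M06-2X/def2-TZVP, 25.1 kcal/mol at ωB97X-D/6-311+G(d,p) and 27.7 kcal/mol at ωB97M-V/def2-TZVP. Three of these levels can be set directly against the level of the geometries. With B3LYP-D3(BJ)/def2-SVP as the reference, B3LYP/6-31G(d)//B3LYP-D3(BJ)/def2-SVP gives a barrier, counted from the separated molecules, that is 9.8 kcal/mol higher, in electronic energy in the gas phase. Likewise, with B3LYP-D3(BJ)/def2-SVP as the reference, M06-2X/def2-TZVP//B3LYP-D3(BJ)/def2-SVP gives a barrier, counted from the separated molecules, that is 11.1 kcal/mol higher, in electronic energy in the gas phase. The third comparison is that with B3LYP-D3(BJ)/def2-SVP as the reference, ωB97X-D/6-311+G(d,p)//B3LYP-D3(BJ)/def2-SVP gives a barrier, counted from the separated molecules, that is 8.0 kcal/mol higher, in electronic energy in the gas phase.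

The step ends with a 1.0 kcal/mol reaction energy at ωB97M-V/def2-TZVP//B3LYP-D3(BJ)/def2-SVP in the gas phase, in electronic energy, between the separate, relaxed molecules of the two sides. The blind forecast of -3.0 kcal/mol for the reaction energy in electronic energy between the separate, relaxed molecules of the two sides at ωB97M-V/def2-TZVP//B3LYP-D3(BJ)/def2-SVP in the gas phase came out 4.0 kcal/mol too low. The path itself has a 2.3 kcal/mol reaction energy at ωB97M-V/def2-TZVP//B3LYP-D3(BJ)/def2-SVP in the gas phase, in electronic energy, between the minima at the two ends of the path. The geometries' own level assigns a 3.4 kcal/mol reaction energy at B3LYP-D3(BJ)/def2-SVP in the gas phase, in electronic energy, between the minima at the two ends of the path.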